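Seeing only the structures, the forecaster thought of a migration: the isopropyl carbon would leave the carbonyl carbon and go over to the alkene terminus while a small ring closes. Before going on with that, my own reading of the drawing. The reactant is `C/[CH:6]=[C:4](/C)C[C:3](=O)[CH:1](C)C` and the product is `C[CH:6]([C:4]1(C)C[C:3]1=O)[CH:1](C)C`. In the reactant C1 is the isopropyl carbon bonded to the carbonyl carbon C3, a methylene group sits between C3 and C4, and C4 and C6 are the two alkene carbons, each with a methyl group. Between the two drawings C1-C3 breaks, C1-C6 forms, C3-C4 forms, and C4-C6 drops to a single bond. The new C3-C4 bond closes a three-membered ring that holds the carbonyl carbon. The reacting atoms C1, C3, C4 and C6 form a ring of four atoms at the transition state.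

Now the forecast itself. The forecaster reasoned that a saturated alkyl carbon has no low orbital to ease its transfer, and that the acyl-alkyl bond to be given up is a strong one. It reasoned that the methyl groups and the isopropyl branching would steady partial radical character at C1, C3 and C6, and that this help should leave the step a difficult one. On the geometry, the forecaster pictured C1 sitting between C3 and C6 with a weak bond to each. The two distances from C1 were expected to be roughly matched. The forecaster judged the energies of the two sides to be close to balanced, and it concluded that the transition state would be central.

What the calculation gives, geometry to begin with. The saddle point shows C1-C6 at 2.41 Å and C3-C4 at 1.57 Å and C1-C3 at 2.13 Å at the transition state. A note on terms for later: by bond order is meant the Wiberg bond order in the IAO basis, by charge the IAO charge, at B3LYP-D3(BJ)/def2-SVP on the data set's geometries. On how far the two bonds at C1 have changed: C1-C3 has made 61% of its change in bond order at the transition state, and C1-C6 has made 35% of its change in bond order. For the ring closure, C3-C4 has made 70% of its change in bond order. The old alkene bond shows a bond order of 1.12 for C4-C6. Averaged over the set, the three forming and breaking bonds have made 55% of their change in bond order on average.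

Then the energies, with the convention written down once: barriers are counted from the reactant as the data set optimised it on its own; unless something else is named they are given in electronic energy, in the gas phase, at B3LYP-D3/TZVP. The RGD1 data set reports no path followed from this saddle point at a DFT level; it assigned the saddle point to this reaction with a trained classifier; the energies, at B3LYP-D3/TZVP, are the set's own, and the bond orders and charges are ours, at B3LYP-D3(BJ)/def2-SVP on the set's geometries. The calculation gives a 103.8 kcal/mol barrier in electronic energy at B3LYP-D3/TZVP in the gas phase (above the reactant as the data set optimised it on its own). Between reactant and product it gives a 26.5 kcal/mol reaction energy in electronic energy at B3LYP-D3/TZVP in the gas phase (between the molecules of the two sides, each as the data set optimised it on its own). At this level, the calculation makes the step more uphill than the near balance that was forecast. For the way back it gives a 77.2 kcal/mol reverse barrier in electronic energy at B3LYP-D3/TZVP in the gas phase (above the product as the data set optimised it on its own).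

Item by item, for calibration. On the barrier: the blind forecast of 56.0 kcal/mol for the barrier in electronic energy at B3LYP-D3/TZVP in the gas phase (above the reactant as the data set optimised it on its own) lies 47.8 kcal/mol under the calculated value. On the forming bond at C1: the blind forecast of 2.28 Å for C1-C6 at the transition state is 0.13 Å shorter than the calculated value and counts as a hit. On the breaking bond at C1: the forecast of 2.32 Å for C1-C3 is 0.19 Å longer than the calculated value. On the position of the saddle point: the blind forecast that the transition state would be central holds: the transition state is central.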